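What the forecaster could see was the drawing and the list of bonds that change; what it could not see was any number from the calculation. The drawing is `c1(-c2ccccc2-c2ccc(cc2)Cn2c([c:2](nc2CCC)[Cl:5])C(=O)O)nn[nH]n1.C[NH:7]C>>c1(nn[nH]n1)-c1ccccc1-c1ccc(cc1)Cn1c(CCC)n[c:2]([NH+:7](C)C)c1C(O)=O.[Cl-:5]`. What happens here is an attack by a neutral amine on a heteroaryl carbon that bears chlorine.

The substrate has a five-membered ring with two nitrogens. A propyl group sits on the ring carbon between those nitrogens, and C2 bears Cl5. The ring carbon next to C2 bears a carboxylic acid. One ring nitrogen carries a benzyl group, and that group carries a further phenyl ring with a tetrazole on it. The dimethylamine brings N7, which keeps its hydrogen in the product and carries a positive charge there. C2-N7 forms and C2-Cl5 breaks, and chloride stands as the second product.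

The forecaster reasoned that charge would have to separate in the gas phase with no base to take the proton from N7. The forecaster judged this to be the main penalty. It thought that the ring would be a poor electrophile. It reasoned that the neighbouring ring nitrogen and the acid group would help only somewhat. The forecaster pictured a late transition state with C2 substantially pyramidalised. The forecaster expected C2-N7 to be largely formed at that point and to remain longer than a normal single bond. The forecaster expected C2-Cl5 to be clearly stretched and chloride to carry much of the negative charge. The forecaster concluded that the poor electrophile, the charge separation and the entropy cost of tightening the two partners would all push the barrier up.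

The origin of energies and geometries is a neural network potential, OrbMol v2. In what follows, gas-phase free energy (low modes after Grimme, 1 atm and 298 K) is meant, counted from the two partners' complex.

For the step as a whole, the calculation shows a reaction energy of -14.2 kcal/mol, from one end of the path to the other, with the products together as an ion pair. For the attack itself, the computed figure is a barrier of 26.8 kcal/mol. The blind guess of 42.0 kcal/mol for the barrier lay 15.2 kcal/mol too high. The barrier starts from one arrangement and conformer of the partners, and a lower one may exist.

Now the two bonds, with a word on terms: bond orders (Wiberg) and charges stem from GFN2-xTB. The optimised saddle point shows a C2-N7 bond order of 0.44 in the transition state, beside a C2-Cl5 bond order of 0.89.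

The chlorine comes next, with a C2-Cl5 separation of 1.71 Å at the path's reactant end. Beside that stands C2-Cl5 measuring 1.82 Å in the transition structure. The forecast of 2.30 Å for C2-Cl5 came out 0.48 Å too long.

The nitrogen comes last, with C2-N7 of length 1.45 Å at the product end. Beside that stands C2-N7 measuring 1.85 Å in the transition state. The guess of 1.65 Å for C2-N7 ended up 0.20 Å too short. The potential aims to copy ωB97M-V in def2-TZVPD. The energy of the saddle point was lowered by three tenths of a kcal/mol, a correction fitted to DFT on like steps.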